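Two bonds have to be made in `CS/[CH:6]=[CH:5]/[CH:2]=[CH2:7].N#Cc1cccc([CH:4]=[O:1])c1>>CS[C@H:6]1[CH:5]=[CH:2][CH2:7][C@@H:4](c2cccc(C#N)c2)[O:1]1`: C7-C4 forms between the terminal methylene carbon and the carbonyl carbon, and C6-O1 forms between the sulfur-bearing carbon and the carbonyl oxygen. Nothing is drawn as broken outright. The drawing still changes elsewhere: C4-O1, C7-C2 and C5-C6 each drop to a single bond, and C2-C5 rises to a double bond. The step drawn here, read from left to right, is a hetero-Diels-Alder reaction of a diene with a heterodienophile.

A sceptic asks where the structures behind any barrier come from. The saddle point and the minima on both sides were optimised at B3LYP-D3(BJ)/def2-SVP, and every other level here is a single point on those geometries. At the saddle point the reacting atoms form a ring of six atoms, and the transition state is endo. What has to be known next? How far does the barrier differ from level to level, and which way does each shift go? What does each level give for the reaction energy? The level is B3LYP-D3(BJ)/def2-SVP in the gas phase, the energies are given in electronic energy and a barrier is counted from the separated molecules, unless something else is named.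

Start with the shifts, each counted from the geometry's own level. What does its dispersion term contribute? At B3LYP-D3(BJ)/def2-SVP, in electronic energy, the D3(BJ) dispersion term lowers the barrier, counted from the separated molecules, by 10.3 kcal/mol. Which way does the step to M06-2X/6-31G(d) go, and by how much? Going from B3LYP-D3(BJ)/def2-SVP to M06-2X/6-31G(d)//B3LYP-D3(BJ)/def2-SVP, in electronic energy in the gas phase, raises the barrier, counted from the separated molecules, by 2.6 kcal/mol. The same question goes to M06-2X/def2-TZVP. Going from B3LYP-D3(BJ)/def2-SVP to M06-2X/def2-TZVP//B3LYP-D3(BJ)/def2-SVP, in electronic energy in the gas phase, raises the barrier, counted from the separated molecules, by 5.4 kcal/mol. Then comes ωB97X-D/6-311+G(d,p), asked in the same way. Going from B3LYP-D3(BJ)/def2-SVP to ωB97X-D/6-311+G(d,p)//B3LYP-D3(BJ)/def2-SVP, in electronic energy in the gas phase, raises the barrier, counted from the separated molecules, by 4.1 kcal/mol. And ωB97X-D/def2-TZVP? Going from B3LYP-D3(BJ)/def2-SVP to ωB97X-D/def2-TZVP//B3LYP-D3(BJ)/def2-SVP, in electronic energy in the gas phase, raises the barrier, counted from the separated molecules, by 6.1 kcal/mol.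

A shift leaves open where a barrier stands, so the barriers themselves have to be seen, in the same order. The series opens with a barrier that comes to 13.5 kcal/mol above the separated molecules, in electronic energy at B3LYP-D3(BJ)/def2-SVP in the gas phase. Its next entry is a barrier that comes to 23.8 kcal/mol above the separated molecules, in electronic energy at B3LYP/def2-SVP//B3LYP-D3(BJ)/def2-SVP in the gas phase. The calculation then arrives at a barrier that comes to 16.1 kcal/mol above the separated molecules, in electronic energy at M06-2X/6-31G(d)//B3LYP-D3(BJ)/def2-SVP in the gas phase. Beside that entry stands a barrier that comes to 18.9 kcal/mol above the separated molecules, in electronic energy at M06-2X/def2-TZVP//B3LYP-D3(BJ)/def2-SVP in the gas phase. The series continues with a barrier that comes to 17.6 kcal/mol above the separated molecules, in electronic energy at ωB97X-D/6-311+G(d,p)//B3LYP-D3(BJ)/def2-SVP in the gas phase. It closes with a barrier that comes to 19.6 kcal/mol above the separated molecules, in electronic energy at ωB97X-D/def2-TZVP//B3LYP-D3(BJ)/def2-SVP in the gas phase.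

Now the two ends of the path: what separates the left side of the drawing from the right side in energy? The calculation opens this second series with a reaction energy that comes to -23.3 kcal/mol between the separate, relaxed molecules of the two sides, in electronic energy at B3LYP-D3(BJ)/def2-SVP in the gas phase. Next stands a reaction energy that comes to -11.0 kcal/mol between the separate, relaxed molecules of the two sides, in electronic energy at B3LYP/def2-SVP//B3LYP-D3(BJ)/def2-SVP in the gas phase. The third entry is a reaction energy that comes to -29.4 kcal/mol between the separate, relaxed molecules of the two sides, in electronic energy at M06-2X/6-31G(d)//B3LYP-D3(BJ)/def2-SVP in the gas phase. Then the series has a reaction energy that comes to -23.9 kcal/mol between the separate, relaxed molecules of the two sides, in electronic energy at M06-2X/def2-TZVP//B3LYP-D3(BJ)/def2-SVP in the gas phase. The fifth entry is a reaction energy that comes to -24.1 kcal/mol between the separate, relaxed molecules of the two sides, in electronic energy at ωB97X-D/6-311+G(d,p)//B3LYP-D3(BJ)/def2-SVP in the gas phase. The series ends with a reaction energy that comes to -21.8 kcal/mol between the separate, relaxed molecules of the two sides, in electronic energy at ωB97X-D/def2-TZVP//B3LYP-D3(BJ)/def2-SVP in the gas phase.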